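A: In `COc1cccc([CH2:1][CH2:2][O:6][C:5](SC)=[S:4])c1>>COc1cccc([CH:1]=[CH2:2])c1.CS[C:5](=[O:6])[SH:4]` C1 carries the 3-methoxyphenyl group and H1. Next to it, C2 is a methylene carbon bound to O6. O6 is bound to C5, and C5 bears a methylthio group and the double bond to S4.

B: And the partner?

A: `CS[C:5](=[S:4])[O:6][CH2:2][CH2:1]CC#N>>CS[C:5]([SH:4])=[O:6].N#CC[CH:1]=[CH2:2]`. The reacting atoms carry the same labels, and C1 now bears the cyanomethyl group. The one change sits directly on C1, an atom that loses a bond.

B: What has to happen to the bonds?

A: H1-S4 forms, H1-C1 breaks and C2-O6 breaks. C1-C2 rises to a double bond, O6-C5 rises to a double bond and C5-S4 drops to a single bond. The reacting atoms form a ring of six atoms at the transition state.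

B: What would one expect from the structures alone?

A: The forecaster reasoned that the ring on C1 would spread the character developing there over its pi system. It reasoned that the conjugation of the product alkene should be partly felt at the transition state. The forecaster thought that a saturated carbon would insulate the cyano group from C1. It expected only a weak inductive effect from that group. The forecaster argued that the unconjugated terminal alkene would offer no such help. The forecaster expected the 3-methoxyphenyl member to have the lower barrier, and it guessed a size for the gap. What follows is electronic energy at ωB97M-V/def2-TZVP on geometries from B3LYP-D3(BJ)/def2-SVP in the gas phase, with each barrier counted from the reactant at its lowest located minimum, wherever nothing else is named. The ranking of the two members: the blind forecast that the 3-methoxyphenyl member would have the lower barrier holds: the barrier in electronic energy above the reactant at its lowest located minimum at ωB97M-V/def2-TZVP//B3LYP-D3(BJ)/def2-SVP in the gas phase for the 3-methoxyphenyl member, 43.6 kcal/mol, is lower than that for the cyanomethyl member, 46.1 kcal/mol. The blind forecast of 3.0 kcal/mol for the gap by which the 3-methoxyphenyl member would lie below the other, both barriers taken in electronic energy above the reactant at its lowest located minimum at ωB97M-V/def2-TZVP//B3LYP-D3(BJ)/def2-SVP in the gas phase, came out 0.5 kcal/mol too large, which counts as a hit.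

B: How does the change read, member against member?

A: The barrier in electronic energy above the reactant at its lowest located minimum at ωB97M-V/def2-TZVP//B3LYP-D3(BJ)/def2-SVP in the gas phase of the 3-methoxyphenyl member lies 2.5 kcal/mol below that of the cyanomethyl member.

B: Now the saddle points. The group stands on C1, the atom that gives up H1. Where is H1 in each member?

A: By bond order is meant the Wiberg bond order in the IAO basis, at B3LYP-D3(BJ)/def2-SVP. The optimised structures have H1-S4 at 1.78 Å and H1-C1 at 1.26 Å and C2-O6 at 2.00 Å at the transition state of the 3-methoxyphenyl member, and then H1-S4 at 1.76 Å and H1-C1 at 1.26 Å and C2-O6 at 2.05 Å at the transition state of the cyanomethyl member. The two members are about the same in the H1-S4 distance, the H1-C1 distance, the mean share of their change in bond order that the three forming and breaking bonds have made and the synchronicity, all at the transition state.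

B: And the bond to O6, at the other end of C1-C2?

A: C2-O6 at the transition state of the cyanomethyl member, 2.05 Å, is longer than that bond at the transition state of the 3-methoxyphenyl member, 2.00 Å.

B: How do the three bonds stand within each member?

A: For the aryl case, at the transition state of the 3-methoxyphenyl member, C2-O6 is further along than H1-S4, and C2-O6 is further along than H1-C1 at the transition state of the 3-methoxyphenyl member. At the transition state of the cyanomethyl member, C2-O6 is further along than H1-S4, and at the transition state of the cyanomethyl member, C2-O6 is further along than H1-C1. The transition state is central in both members.

B: Where does the step end?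

A: The reaction energy in electronic energy between the separate, relaxed molecules of the two sides at ωB97M-V/def2-TZVP//B3LYP-D3(BJ)/def2-SVP in the gas phase for the 3-methoxyphenyl member, 11.1 kcal/mol, is lower than that for the cyanomethyl member, 12.6 kcal/mol.

B: And a second pair of barriers?

A: The barrier in electronic energy above the reactant at its lowest located minimum at B3LYP-D3(BJ)/def2-SVP in the gas phase for the 3-methoxyphenyl member, 37.8 kcal/mol, is lower than that for the cyanomethyl member, 41.0 kcal/mol.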